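What happens to the bonds in `CC(C)O[CH2:9][CH2:1][O:5][CH:4]=[O:3]>>CC(C)O[CH:9]=[CH2:1].[O:5]=[CH:4][OH:3]`?

Begin with the groups at the reacting atoms. C9 carries the isopropoxy group, C1, H9 and one further hydrogen. Its neighbour C1 carries two hydrogens and O5, the ester oxygen of a formate group, in which C4 holds one hydrogen and the doubly bonded O3. The step drawn here, read from left to right, is an ester pyrolysis (syn elimination of an acid from a carboxylic or carbonic ester).

The left side is one molecule, isopropoxyethyl formate, `CC(C)O[CH2:9][CH2:1][O:5][CH:4]=[O:3]`. The right side is two molecules: isopropyl vinyl ether, `[CH2:1]=[CH:9]OC(C)C`, and formic acid, `[O:5]=[CH:4][OH:3]`. H9 passes from C9 to O3, with H9-C9 breaking and H9-O3 as a new bond. C1-O5 breaks as well, and this parts the formate group from the carbon chain. C9-C1 rises to a double bond, the vinyl group of the ether. Within the acid, O5-C4 rises to a double bond and C4-O3 drops to a single bond. At the transition state, the reacting atoms form a ring of six atoms.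

The geometries come from B3LYP-D3(BJ)/def2-SVP and stay the same at both levels; reaction energies are differences between the separate, relaxed molecules of the two sides; all energies are electronic energies in the gas phase. From B3LYP-D3(BJ)/def2-SVP to B3LYP-D3(BJ)/def2-TZVP this step's reaction energy goes from 15.6 kcal/mol to 10.2 kcal/mol; that is a shift of -5.4 kcal/mol. Over 220 counted steps of this class, shifts run from -6.3 kcal/mol to -4.7 kcal/mol in eight cases of ten, with a median of -5.3 kcal/mol; this step, one of those counted, lies inside that span. Given a further step of the class, take 5.3 kcal/mol off the value at B3LYP-D3(BJ)/def2-SVP, and the result estimates that step's reaction energy at B3LYP-D3(BJ)/def2-TZVP, with a margin of 1.0 kcal/mol, that span's farthest reach from its median; it is the shift's spread that the margin measures: how near either level comes to the true value is another matter. For this step the rule yields 15.6 kcal/mol less 5.3 kcal/mol, that is 10.3 kcal/mol, where B3LYP-D3(BJ)/def2-TZVP gives 10.2 kcal/mol; the difference, 0.1 kcal/mol, is inside the margin.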